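`O=[C:8]1[CH2:9][C@@H:5](C(F)(F)F)[O:7]1>>O=[C:8]=[CH2:9].FC(F)(F)[CH:5]=[O:7]`

`CCC[C@H:5]1[CH2:9][C:8](=O)[O:7]1>>CCC[CH:5]=[O:7].O=[C:8]=[CH2:9]`

The pair shown is made of two reactions of a single class: from left to right as drawn, a [2+2] cycloreversion of a beta-lactone to a ketene and a carbonyl compound each time.

The trifluoromethyl member and the propyl member have the same four reacting atoms, C5, O7, C8 and C9, and the same changes of bond. The left-hand side of each is one molecule, a four-membered ring closed by C5-O7, O7-C8, C9-C8 and C9-C5, with a carbonyl oxygen outside the ring on C8. The right-hand side of each is two molecules: ketene, built from C9, C8 and that carbonyl oxygen, and an aldehyde, built from C5 and O7. C9-C5 and O7-C8 break. C9-C8 rises to a double bond, and C5-O7 rises to a double bond. The one group changed stands on C5: a trifluoromethyl group in the trifluoromethyl member, a propyl group in the propyl member. On the left-hand side C5 is a ring carbon bonded to O7 and C9; on the right-hand side it is the aldehyde carbon. C5 is one of the atoms whose bonds change, and the ketene carries neither group.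

The four reaction energies are computed at B3LYP-D3(BJ)/def2-SVP for the gas phase; the four numbers rest on the structures optimised at B3LYP-D3(BJ)/def2-SVP, on which the harmonic frequencies are computed at the same level; a difference of 1.0 kcal/mol or less is too close to call; above that, the lower reaction energy is the more negative or less positive one; right-hand side less left-hand side, taken between the separate, relaxed molecules of the two sides: that is either member's reaction energy; free energy is meant at 298.15 K, with each molecule as an ideal gas at 1 atm; both reactions split one molecule into two; the entropy gained with the new free motion enters only the free energy, with a minus sign.

The trifluoromethyl member has a reaction energy of 37.7 kcal/mol in electronic energy, the propyl member one of 30.9 kcal/mol, so that the propyl member lies 6.8 kcal/mol lower.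

In free energy the trifluoromethyl member shows a reaction energy of 19.8 kcal/mol, the propyl member one of 13.0 kcal/mol: a difference of 6.8 kcal/mol, and the propyl member lies lower.

The difference, the propyl member's reaction energy less the trifluoromethyl member's, is itself a reaction energy: that of a formal exchange, the propyl member's reaction run forwards and the trifluoromethyl member's run backwards.

As the kind of energy changes, the trifluoromethyl member's reaction energy shifts by -17.9 kcal/mol, the propyl member's by -17.9 kcal/mol; the difference is -6.8 kcal/mol both times: unchanged to the tenth.

From 138 reactions of this class 170 pairs were formed and counted: this change of the kind of energy shifts a reaction energy by 17.6 kcal/mol and the difference within a pair by 0.6 kcal/mol, median sizes; in eight pairs out of ten the difference changes by at most 1.1 kcal/mol; for the 136 pairs that can be ranked in electronic energy, the ranking in free energy is the same in 124, reversed in none and too close to call in 12; that count includes this pair.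

If the pair is a new one of this class, take the difference as it stands in electronic energy and use that value in free energy: eight pairs out of ten stay within 1.1 kcal/mol; the lower member stays the lower in 124 of 136 pairs that can be ranked; the 0.6 kcal/mol of a difference compares with 17.6 kcal/mol for a reaction energy on its own: at least double; the counts compare one setting with the other and give no verdict on the harmonic treatment.

In this pair the difference is the same to the tenth at both settings, within the rule's 1.1 kcal/mol; the propyl member stays the lower member, in electronic energy and in free energy.

How often such an estimate holds was counted on some computed cases of the class; for further cases it may hold less often.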